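Which bonds change between the labelled atoms in the step `c1ccc(C[S:6][O:2][CH2:5][C:7]#[CH:3])cc1>>c1ccc(C[S@:6]([CH:3]=[C:7]=[CH2:5])=[O:2])cc1`, and what does its barrier come to?

In `[CH:3]#[C:7][CH2:5][O:2][S:6]Cc1ccccc1`, a benzyl group sits on S6 through its methylene carbon, and S6 has two neighbours: that methylene carbon and O2. O2 links S6 to C5, a second methylene carbon, and C5 carries C7, one end of a carbon-carbon triple bond whose other end, C3, bears one hydrogen. Hydrogen is the one kind of substituent on C5 and C3, and the phenyl ring stands one carbon away from S6. The step drawn here, read from left to right, is a [2,3]-sigmatropic rearrangement of a propargylic sulfenate to an allenyl sulfoxide.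

The reacting atoms lie along a chain from S6 through O2, C5 and C7 to C3, and the two ends of that chain are S6 and C3. Between those ends C3-S6 forms, a new bond from sulfur to the alkyne end. C5-O2 breaks, which parts the methylene carbon from oxygen. One bond thus forms and one breaks. At the saddle point S6, O2, C5, C7 and C3 form a ring of five atoms. The benzyl group and its bond to S6 stand unchanged on both sides of the drawing.

What is new in `[CH2:5]=[C:7]=[CH:3][S@:6](=[O:2])Cc1ccccc1` is an allene, with C7 doubly bonded to both C3 and C5, and a sulfur-oxygen double bond, O2-S6. C3 now bears S6 and keeps its hydrogen, C5 is a methylene end, and S6 carries O2, C3 and the benzyl group, drawn with one defined configuration.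

Barriers from the reactant at its lowest located minimum, in electronic energy, in the gas phase, on geometries optimised at B3LYP-D3(BJ)/def2-SVP. This step's barrier reads 24.8 kcal/mol at M06-2X/def2-TZVP and 23.1 kcal/mol at ωB97M-V/def2-TZVP, a move by -1.7 kcal/mol. That move has a median of -1.8 kcal/mol in its class (66 steps computed alike) and runs from -2.5 kcal/mol to -1.5 kcal/mol in eight of ten: this step lies inside that span. What to allow for on a next step of this class computed alike: 0.7 kcal/mol around the barrier at M06-2X/def2-TZVP with the class's median added, as in eight of ten or more of these steps. This step's own sum, 23.0 kcal/mol, misses its barrier at ωB97M-V/def2-TZVP by 0.1 kcal/mol: within the allowance; taken as it is, the barrier at M06-2X/def2-TZVP misses that at ωB97M-V/def2-TZVP by 1.7 kcal/mol; this step is one of the 66 steps counted.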